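Draw the reaction and the working parts are plain: `C=C/C=C/[c:3]1o[cH:7][cH:2][cH:9]1.c1coc(C[CH:5]=[O:4])n1>>C=C/C=C/[C@@:3]12O[C@@H:7]([CH:2]=[CH:9]1)[O:4][C@H:5]2Cc1ncco1`. The furan `C=C/C=C/[c:3]1[cH:9][cH:2][cH:7]o1` carries a butadienyl chain on C3, and C7, the other ring carbon beside the furan oxygen, carries a hydrogen. The aldehyde brings C5 and O4. C3-C5 forms and C7-O4 forms, while C5-O4 drops to a single bond. Inside the furan ring, C3-C9 and C2-C7 drop to single bonds and C9-C2 rises to a double bond. The furan oxygen stays on as a bridge between C3 and C7 in the product `C=C/C=C/[C@@]12C=C[C@@H](O[C@H]1Cc1ncco1)O2`.

The one change sits on the aldehyde. In `[O:4]=[CH:5]Cc1ncco1` the methylene beside C5 bears an oxazol-2-yl ring, and in `[O:4]=[CH:5]CF` the same methylene bears a fluorine. Either way the group sits on the carbon next to C5, a reacting atom, and the furan is the same.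

From these structures the forecaster reasoned that fluorine would pull electron density out of the carbonyl through the single bonds. It thought this would make C5 a better acceptor for the furan. The forecaster expected the oxazol-2-yl ring to pull less strongly through the saturated carbon. The forecaster concluded that the fluoro member would have the lower barrier. It also guessed a figure for the gap.

What follows is electronic energy at ωB97M-V/def2-TZVP on geometries from B3LYP-D3(BJ)/def2-SVP in the gas phase, with each barrier counted from the separated molecules, wherever nothing else is named. The blind forecast that the fluoro member would have the lower barrier does not hold: the barrier in electronic energy above the separated molecules at ωB97M-V/def2-TZVP//B3LYP-D3(BJ)/def2-SVP in the gas phase for the oxazol-2-yl member, 21.2 kcal/mol, is lower than that for the fluoro member, 22.5 kcal/mol. For the gap itself, the barrier in electronic energy above the separated molecules at ωB97M-V/def2-TZVP//B3LYP-D3(BJ)/def2-SVP in the gas phase of the oxazol-2-yl member lies 1.3 kcal/mol below that of the fluoro member. The blind forecast of 1.5 kcal/mol for the gap by which the fluoro member would lie below the other, both barriers taken in electronic energy above the separated molecules at ωB97M-V/def2-TZVP//B3LYP-D3(BJ)/def2-SVP in the gas phase, came out 2.8 kcal/mol too large.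

Next comes the transition state of each member, with its ring of six reacting atoms in the endo shape. The bond orders are of Wiberg's kind, in the IAO basis and the charges are IAO charges, at B3LYP-D3(BJ)/def2-SVP. For C3-C5 and C7-O4, and for the four atoms at their ends, the two members are about the same in the mean share of their change in bond order that the two forming bonds have made, the charge on C3, the charge on C7, the charge on C5, the charge on O4 and the synchronicity, all at the transition state. Along the path, the transition state is central in both members. At the end of the step, the reaction energy in electronic energy between the separate, relaxed molecules of the two sides at ωB97M-V/def2-TZVP//B3LYP-D3(BJ)/def2-SVP in the gas phase for the fluoro member, 2.8 kcal/mol, and that for the oxazol-2-yl member, 1.9 kcal/mol, are about the same. Read at the level of the geometries, the barrier in electronic energy above the separated molecules at B3LYP-D3(BJ)/def2-SVP in the gas phase for the fluoro member, 22.7 kcal/mol, and that for the oxazol-2-yl member, 22.2 kcal/mol, are about the same.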